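I read the two molecules as drawn. The diene is `FC(F)(F)/[CH:2]=[CH:6]/[CH:8]=[CH2:3]`. A trifluoromethyl group sits on C2, and C3 is a plain methylene end. C6 and C8 lie between them and carry only hydrogen. The other molecule is `O=C[CH:7]=[CH2:4]`. Its aldehyde group sits on C7, and C4 is again a methylene end.

Now the product, `O=C[C@@H:7]1[C@@H:2](C(F)(F)F)[CH:6]=[CH:8][CH2:3][CH2:4]1`. I trace what is joined to what. C3 is bonded to C4. C2 is bonded to C7. So C3-C4 forms and C2-C7 forms, and a carbocycle closes. The two substituted carbons, C2 and C7, end up as neighbours. I move to the old double bonds. C3-C8 drops to a single bond. C6-C2 drops to a single bond. C4-C7 drops to a single bond. C8-C6 rises to a double bond. That is the whole bookkeeping.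

At the saddle point the reacting atoms form a ring of six atoms. The diene is s-cis there, and the approach is exo. I take that as given and go on.

What is open now is the energy. How high is the barrier? And how does the number depend on the level that is asked? I fix the convention once: the level is B3LYP-D3(BJ)/def2-SVP in the gas phase and the energies are given in electronic energy, unless something else is named; a barrier is counted from the separated molecules. The other levels are single points on the structures optimised at that level.

I start with the geometry's own level, where the calculation finds a barrier in electronic energy above the separated molecules at B3LYP-D3(BJ)/def2-SVP in the gas phase that comes to 10.1 kcal/mol. Next I keep the name of the functional and ask the variant with the other basis set, which returns a barrier in electronic energy above the separated molecules at B3LYP/6-31G(d)//B3LYP-D3(BJ)/def2-SVP in the gas phase that comes to 18.7 kcal/mol. Then the next level, with a barrier in electronic energy above the separated molecules at M06-2X/def2-TZVP//B3LYP-D3(BJ)/def2-SVP in the gas phase that comes to 16.6 kcal/mol. The remaining level yields a barrier in electronic energy above the separated molecules at PBE0-D3(BJ)/def2-SVP//B3LYP-D3(BJ)/def2-SVP in the gas phase that comes to 8.1 kcal/mol.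

Now the reaction energies, in the same order. The geometry's own level has a reaction energy in electronic energy between the separate, relaxed molecules of the two sides at B3LYP-D3(BJ)/def2-SVP in the gas phase that comes to -46.5 kcal/mol. Beside it stands a reaction energy in electronic energy between the separate, relaxed molecules of the two sides at B3LYP/6-31G(d)//B3LYP-D3(BJ)/def2-SVP in the gas phase that comes to -36.5 kcal/mol. Then comes a reaction energy in electronic energy between the separate, relaxed molecules of the two sides at M06-2X/def2-TZVP//B3LYP-D3(BJ)/def2-SVP in the gas phase that comes to -45.0 kcal/mol. The list closes with a reaction energy in electronic energy between the separate, relaxed molecules of the two sides at PBE0-D3(BJ)/def2-SVP//B3LYP-D3(BJ)/def2-SVP in the gas phase that comes to -57.0 kcal/mol.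

What remains is each shift against the geometry's own level. In electronic energy in the gas phase, the change from B3LYP-D3(BJ)/def2-SVP to B3LYP/6-31G(d)//B3LYP-D3(BJ)/def2-SVP raises the barrier, counted from the separated molecules, by 8.7 kcal/mol. In electronic energy in the gas phase, the change from B3LYP-D3(BJ)/def2-SVP to M06-2X/def2-TZVP//B3LYP-D3(BJ)/def2-SVP raises the barrier, counted from the separated molecules, by 6.5 kcal/mol. In electronic energy in the gas phase, the change from B3LYP-D3(BJ)/def2-SVP to PBE0-D3(BJ)/def2-SVP//B3LYP-D3(BJ)/def2-SVP lowers the barrier, counted from the separated molecules, by 1.9 kcal/mol.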